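`C/[C:5]([C:7](N)=[O:8])=[C:2](/C)N`

One bond has to be made here: C2-O8 forms. Nothing breaks outright. I start from `C/[C:5]([C:7](N)=[O:8])=[C:2](/C)N`. C5 and C2 share the double bond. C2 carries a methyl group and an amino group. C5 carries a methyl group and the amide carbon C7, and C7 holds the oxygen O8 and an amino group of its own.

I walk the chain: O8, C7, C5, C2. The two ends of that chain have to meet. When O8 reaches C2, a ring closes, and I get `C[C:5]1=[C:7](N)[O:8][C:2]1(C)N`. The product ring counts four members as drawn, three carbons and one oxygen.

Now the bookkeeping for the other bonds. C5-C2 drops to a single bond. C7-C5 rises to a double bond. C7-O8 drops to a single bond. That accounts for every valence. C2 ends with four single bonds: to O8, to C5, to its methyl group, to its amino group. Good, I commit to that.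

At the saddle point the reacting atoms O8, C7, C5 and C2 form a ring of four atoms. All four changes belong to the same step.

What is open? How high is the barrier of this ring closure? What does the step cost or give back between its two minima? And how far does each number depend on the level that evaluates it?

I need a convention before any energy: the level is B3LYP-D3(BJ)/def2-SVP in the gas phase and the energies are given in electronic energy, unless something else is named; a barrier is counted from the minimum at the reactant end of the path.

The saddle point and the minima on both sides were optimised at that level, and every other level is a single point on those structures. I begin with the geometry's own level, where the ring closure has a barrier in electronic energy above the minimum at the reactant end of the path at B3LYP-D3(BJ)/def2-SVP in the gas phase that comes to 40.7 kcal/mol. For the two ends of the path the calculation finds a reaction energy in electronic energy between the minima at the two ends of the path at B3LYP-D3(BJ)/def2-SVP in the gas phase that comes to 36.7 kcal/mol.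

Next I take the level that carries no dispersion term in its name. There the step shows a barrier in electronic energy above the minimum at the reactant end of the path at B3LYP/def2-SVP//B3LYP-D3(BJ)/def2-SVP in the gas phase that comes to 40.0 kcal/mol. As for the shift, set against B3LYP-D3(BJ)/def2-SVP, B3LYP/def2-SVP//B3LYP-D3(BJ)/def2-SVP moves the barrier, counted from the minimum at the reactant end of the path, by 0.7 kcal/mol, which counts as about the same, both in electronic energy in the gas phase. The two minima are separated by a reaction energy in electronic energy between the minima at the two ends of the path at B3LYP/def2-SVP//B3LYP-D3(BJ)/def2-SVP in the gas phase that comes to 35.5 kcal/mol.

Then comes the remaining level. Computed there, the closure has a barrier in electronic energy above the minimum at the reactant end of the path at M06-2X/def2-TZVP//B3LYP-D3(BJ)/def2-SVP in the gas phase that comes to 42.0 kcal/mol. Between the end points I read a reaction energy in electronic energy between the minima at the two ends of the path at M06-2X/def2-TZVP//B3LYP-D3(BJ)/def2-SVP in the gas phase that comes to 33.7 kcal/mol. For the barrier's shift, set against B3LYP-D3(BJ)/def2-SVP, M06-2X/def2-TZVP//B3LYP-D3(BJ)/def2-SVP raises the barrier, counted from the minimum at the reactant end of the path, by 1.3 kcal/mol, both in electronic energy in the gas phase.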